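`C[C@@H:1]([C:3](C1CC1)=[O:4])[Si:6](C)(C)C>>C/[CH:1]=[C:3](\C1CC1)[O:4][Si:6](C)(C)C`

`C[C@H:1]([C:3](CC#N)=[O:4])[Si:6](C)(C)C>>C/[CH:1]=[C:3](\CC#N)[O:4][Si:6](C)(C)C`

As drawn, from left to right, either reaction is a 1,3-shift of a silyl group from carbon to oxygen.

Both reactions share one frame: C1 carries a methyl group, a hydrogen and a trimethylsilyl group whose silicon is Si6, and it is bonded to the carbonyl carbon C3, which holds the oxygen O4. Each reactant is a ketone with silicon on the carbon next to the carbonyl, and C1 is drawn as a stereocentre. In the cyclopropyl member and the cyanomethyl member alike, Si6-C1 breaks and Si6-O4 forms. C3-O4 drops to a single bond and C1-C3 rises to a double bond. The one group changed is the third substituent of C3. It stands directly on that carbon, whose bonds to C1 and O4 both change order, and its own bond to C3 is drawn single on both sides. In the cyclopropyl member this substituent is a cyclopropyl group, attached through a ring carbon. The ring holds three carbons. In the cyanomethyl member it is a methylene carrying a cyano group. The products are silyl enol ethers: C1 bears the methyl group and one hydrogen, O4 bears the trimethylsilyl group, and the methyl group on C1 and the varied group on C3 are drawn cis across the double bond.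

No structure is optimised anew for either level: the geometries are those of B3LYP-D3(BJ)/def2-SVP; every barrier below is an electronic energy in the gas phase; two barriers that lie 1.0 kcal/mol or less apart count as too close to call; the two barriers have the same kind of zero: the reactant at its lowest located minimum.

The cyclopropyl member's barrier stands at 32.2 kcal/mol and the cyanomethyl member's at 34.9 kcal/mol at B3LYP-D3(BJ)/def2-SVP; between the two lies a gap of 2.7 kcal/mol, the cyclopropyl member being the lower.

At ωB97M-V/def2-TZVP the barrier is 28.9 kcal/mol for the cyclopropyl member and 31.9 kcal/mol for the cyanomethyl member; the gap is 3.0 kcal/mol, and the lower barrier is the cyclopropyl member's.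

Between B3LYP-D3(BJ)/def2-SVP and ωB97M-V/def2-TZVP the two barriers move by -3.3 kcal/mol (the cyclopropyl member) and -3.0 kcal/mol (the cyanomethyl member); taken as the cyanomethyl member's barrier less the cyclopropyl member's, the gap is +2.7 kcal/mol at B3LYP-D3(BJ)/def2-SVP and +3.0 kcal/mol at ωB97M-V/def2-TZVP, a move of 0.3 kcal/mol.

With 196 pairs of 185 reactions of this class counted, a gap moves by 0.4 kcal/mol in the median where a barrier moves by 3.4 kcal/mol (sizes alone), and by 0.8 kcal/mol or less in eight pairs of ten; counted over the 127 pairs whose gap is called at B3LYP-D3(BJ)/def2-SVP: the same order at ωB97M-V/def2-TZVP in 117, the other order in none, too close to call in 10; this pair is one of those counted.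

Should a further pair of this class come up, what the gap is at B3LYP-D3(BJ)/def2-SVP serves as the estimate at ωB97M-V/def2-TZVP, and eight of ten stay within 0.8 kcal/mol of that; a barrier by itself moves by 3.4 kcal/mol in the median, at least twice as far as a gap (0.4 kcal/mol); these numbers leave aside how near either level comes to the truth.

Worked on this pair: a move of 0.3 kcal/mol, within the allowance of 0.8 kcal/mol; the cyclopropyl member has the lower barrier at B3LYP-D3(BJ)/def2-SVP and at ωB97M-V/def2-TZVP alike: the order holds.

How often such an estimate holds was counted on some computed cases of the class; for further cases it may hold less often.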